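Question: how does the furan `Cc1c(O)coc1N` close to the bicyclic product `CC1=C(O)[C@H]2O[C@@]12N`, where along the path does the transition state lie, and how high is the barrier?

Begin at the reactant end, with all bonds as drawn. The labelled reactant is `C[c:6]1[c:1](N)o[cH:4][c:3]1O`. It is a ring of five atoms: one oxygen and four carbons. C1 carries the amino group and is bonded to the ring oxygen and to C6. C6 carries the methyl group and is bonded to C3. C3 carries the hydroxyl group and is bonded to C4. C4 carries a hydrogen and is bonded to the ring oxygen, which closes the ring. C1 and C4 are therefore the two carbons that flank the oxygen, and they have no bond to each other.

The labelled product is `C[C:6]1=[C:3](O)[C@H:4]2O[C@:1]21N`. Here C1-C4 forms as a new bond across the ring. The ring oxygen stays attached to both carbons, so it now sits in a ring of three atoms with them. The four carbons make a ring of four atoms that shares the new bond with the small oxygen ring. In the drawing, C1-C6 drops to a single bond, C3-C4 drops to a single bond, and C3-C6 rises to a double bond. No bond breaks.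

Three things remain to be asked. How far has the new bond come at the top of the path? Where in the stretch of change does that top lie? How high is it?

Two conventions come first. On the electronic side, by bond order is meant the Wiberg bond order in the IAO basis, by charge the IAO charge. On the energetic side, energies are given in electronic energy at B3LYP-D3(BJ)/def2-SVP in the gas phase, unless something else is named, and a barrier is counted from the minimum at the reactant end of the path.

Now follow the path, and watch the distance between the two carbons next to the oxygen. At the top, 43% into the stretch of the path in which the bonds change, the electronic energy at B3LYP-D3(BJ)/def2-SVP in the gas phase stands at 77.7 kcal/mol above the minimum at the reactant end of the path; C1-C4 is 1.82 Å long (bond order 0.48). As for the place of the saddle point, judged by how far the bond changes have come, the transition state is central.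

The height of this top is the barrier of the step: the calculation gives a barrier in electronic energy above the minimum at the reactant end of the path at B3LYP-D3(BJ)/def2-SVP in the gas phase that comes to 77.7 kcal/mol. A single-point energy on the same geometries yields a barrier in electronic energy above the minimum at the reactant end of the path at ωB97M-V/def2-TZVP//B3LYP-D3(BJ)/def2-SVP in the gas phase that comes to 75.0 kcal/mol.

Does the path beyond the top hold a further stage? On its shape, the path has a single stage.

What is left is the product end of the stretch, where the thing to look at is again the bond across the ring and the energy that goes with it. There, 97% into the stretch of the path in which the bonds change, the electronic energy at B3LYP-D3(BJ)/def2-SVP in the gas phase stands at 66.7 kcal/mol above the minimum at the reactant end of the path; C1-C4 is 1.51 Å long (bond order 0.86).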